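The ring of five reacting atoms at the saddle point of `COC(=O)[C:9](C#N)=[N+:8]=[N-:6].[CH2:2]=[CH2:1]>>COC(=O)[C@@:9]1(C#N)[N:8]=[N:6][CH2:1][CH2:2]1` runs C9, N8, N6, C1, C2 and back to C9. Three of these atoms belong to the diazo compound `COC(=O)[C:9](C#N)=[N+:8]=[N-:6]`: C9 carries the ester group and the cyano group, N8 bears a formal positive charge and N6 a formal negative charge. The other two, C1 and C2, are the carbons of ethene, `[CH2:2]=[CH2:1]`, joined by a double bond. In the diazo compound, C9-N8 and N8-N6 are drawn as double bonds, so C9 and N6 are the two ends of a three-atom chain. Ethene offers its two carbons to those two ends, so two bonds must form: C9-C2 and N6-C1. C9-N8 drops to a single bond, and C2-C1 drops to a single bond. N8-N6 is drawn as a double bond on both sides of the arrow. The drawn product `COC(=O)[C@:9]1(C#N)[CH2:2][CH2:1][N:6]=[N:8]1` shows the result: C9 has four single bonds, to the ester carbon, the cyano carbon, N8 and C2; N8 and N6 carry no formal charge; C1 and C2 are methylene groups. The product is a five-membered ring of C9, N8, N6, C1 and C2 with the nitrogen-nitrogen double bond inside it. C9 bears four different substituents, and the drawn product has one stereocentre there. The ester group and the cyano group stay on C9 throughout, outside the ring. In the transition state of this step, the ester carbonyl group is s-cis to the reacting C9-N8 double bond. The question left is the height of that saddle point. Energies are electronic, at B3LYP-D3(BJ)/def2-SVP; the barrier is counted from the complex of the two partners; each number in a solvent rests on single points at the gas-phase geometries and is set against the gas phase; 0.5 kcal/mol or less counts as about the same. For this cycloaddition the calculation gives a barrier of 20.1 kcal/mol in the gas phase. N6, the terminal nitrogen, is the atom that ends bonded to C1. For acetonitrile, the conductor-like model raises the barrier by 0.1 kcal/mol; SMD lowers it by 0.9 kcal/mol: the first counts as about the same as in the gas phase. C9 is the atom that ends bonded to C2. For toluene, the conductor-like model raises the barrier by 0.1 kcal/mol; SMD lowers it by 0.6 kcal/mol: the first counts as about the same as in the gas phase. Between the two solvents in the conductor-like model the barrier differs by 0.0 kcal/mol, which counts as about the same. By charge is meant the IAO charge. The labelled atoms are C9, N8 and N6 of the diazo unit and C1 and C2 of ethene; at them C9-C2 and N6-C1 form, while C9-N8 and C2-C1 each drop to a single bond, and N8-N6 is drawn double on both sides. Signs aside, the labelled atoms bear 0.25 e less charge at the transition state than at the reactant end of the path. Take 100 steps computed alike whose labelled atoms bear over 0.10 e less charge, signs aside, at the transition state: acetonitrile in the conductor-like model lowers the barrier in 31 of them, leaves it about the same in 36 and raises it in 33; this step is among the 36 with about the same barrier; in SMD acetonitrile lowers this step's barrier.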